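`Fc1ccc[c:9]([N:7]=[N+:8]=[N-:4])[n:1]1`

Which bonds change in this step, and what margin should I keep on its barrier?

Here is the step as drawn, with an azido chain on C9 and the ring nitrogen N1 right beside it: `Fc1ccc[c:9]([N:7]=[N+:8]=[N-:4])[n:1]1>>Fc1ccc[c:9]2[n:7][n:8][n:4][n:1]12`. The step drawn here, read from left to right, is an azide-tetrazole ring closure.

Take the left side, `[N-:4]=[N+:8]=[N:7][c:9]1cccc(F)[n:1]1`, slowly. It is a pyridine ring in which N1 is flanked by two carbons. C9 carries the azido chain, and the other flanking carbon carries a fluorine atom. Along the chain, N7 is bonded to C9 and N8, while N4 is the terminal atom, bonded to N8 alone. N8 bears a formal plus charge and N4 a formal minus charge.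

The one bond drawn as new is N1-N4, between the ring nitrogen and the end of the chain. C9-N7 gains double-bond character. The right side, `Fc1ccc[c:9]2[n:7][n:8][n:4][n:1]12`, bears no formal charges. It is a fused bicycle: a five-membered ring of one carbon and four nitrogens shares an edge with the six-membered ring. N1 now has three ring bonds, to C9, to N4 and to the fluorine-bearing carbon.

The level is B3LYP-D3(BJ)/def2-SVP throughout, and the kind of energy is electronic; every structure stays as optimised in the gas phase; a solvent model changes the energy alone; barriers are heights above the reactant at its lowest located minimum. For this step a barrier of 24.7 kcal/mol in the gas phase stands beside one of 23.4 kcal/mol in a conductor-like polarizable continuum model of acetonitrile; that makes a shift of -1.3 kcal/mol. Across the 414 steps counted in this class, eight of ten shifts lie from -1.8 kcal/mol to -0.5 kcal/mol, around a median of -1.2 kcal/mol; this step, itself counted, lies within that span. For a further step that belongs to this class, the estimate of the barrier in the conductor-like model of acetonitrile is the value in the gas phase less 1.2 kcal/mol; that estimate has a margin of 0.7 kcal/mol, the span's greatest distance from the median; the margin speaks of the shift alone and leaves open whether the continuum model is right; the margin of this class is larger than half of its median shift (0.7 kcal/mol against 1.2 kcal/mol): in eight of ten counted steps the barrier shifts the same way, by -1.8 kcal/mol at one end and -0.5 kcal/mol at the other. Worked through for this step, 24.7 kcal/mol less 1.2 kcal/mol equals 23.5 kcal/mol, and the calculation in the conductor-like model of acetonitrile has 23.4 kcal/mol; the gap, 0.1 kcal/mol, lies inside the margin; the barrier in the gas phase, left as it is, lies 1.3 kcal/mol from the value computed in the conductor-like model of acetonitrile.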